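Notes on one change, for later. The cyanomethyl member as drawn: `N#CC[C:5]#[N+:6][S-:7].C/[CH:3]=[N:4]/C>>C[C@H:3]1[S:7][N:6]=[C:5](CC#N)[N:4]1C`. The hydrogen member takes `C#[N+][S-]` in place of `N#CCC#[N+][S-]`, and the other molecule stays `C/C=N/C`.

Reading the labels: C5 carries the varied group, cyanomethyl in one member and hydrogen in the other, and is triple-bonded to N6. N6 holds the formal plus charge and is bonded to S7, which holds the formal minus. In the other molecule C3 and N4 share a double bond, C3 with a methyl group and a hydrogen, N4 with a methyl group. C5-N4 forms and S7-C3 forms. C5-N6 drops to a double bond, and N4-C3 drops to a single bond. The product is a five-membered ring. The change sits directly on C5, an atom that gains a bond. In the cyanomethyl member a methylene links C5 to a cyano group, and that cyano group stays as drawn on both sides.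

Three things are open. What does this swap do to the barrier? What happens at the transition state, at C5 and at the sulfur? And where does the step end in each member?

Convention for these notes: barriers are counted from the separated molecules; unless something else is named they are given in electronic energy, in the gas phase, at ωB97M-V/def2-TZVP//B3LYP-D3(BJ)/def2-SVP. On the barrier itself, going from the hydrogen member to the cyanomethyl member lowers the barrier in electronic energy above the separated molecules at ωB97M-V/def2-TZVP//B3LYP-D3(BJ)/def2-SVP in the gas phase by 4.7 kcal/mol, from 3.7 kcal/mol to -1.0 kcal/mol.

Now the saddle points, one bond at a time. The group stands on C5. The bond to ask about now is C5-N4: how long is it in each member? The hydrogen member shows a C5-N4 distance of 2.05 Å at the transition state of the hydrogen member, and the cyanomethyl member shows a C5-N4 distance of 2.02 Å at the transition state of the cyanomethyl member.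

Then S7-C3, the other new bond, which closes the ring at the sulfur. How long is that one? S7-C3 at the transition state of the hydrogen member, 3.05 Å, is shorter than that bond at the transition state of the cyanomethyl member, 3.10 Å.

Bond orders come in now, and one definition is needed: by bond order is meant the Wiberg bond order in the IAO basis, at B3LYP-D3(BJ)/def2-SVP. Where does each structure stand on the path? The transition state is early in both members. And how do the two forming bonds compare, in progress and in evenness? The two members are about the same in the mean share of their change in bond order that the two forming bonds have made and the synchronicity, all at the transition state.

Now the product side of each member, where the ring stands closed: the reaction energy in electronic energy between the separate, relaxed molecules of the two sides at ωB97M-V/def2-TZVP//B3LYP-D3(BJ)/def2-SVP in the gas phase for the hydrogen member, -49.0 kcal/mol, is higher than that for the cyanomethyl member, -54.4 kcal/mol. Back to the barrier once more: the barrier in electronic energy above the separated molecules at B3LYP-D3(BJ)/def2-SVP in the gas phase for the hydrogen member, -0.1 kcal/mol, is higher than that for the cyanomethyl member, -4.8 kcal/mol.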